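Start with what the forecaster had in front of it: the structures, the bonds that change and the question asked, and not one number of the calculation. You see the same thing here: `n1(c(=O)[nH]c2c1ccc[n:3]2)-c1ccc2c(c1)N(CC)C(NC2=O)(C)C.C[CH2:9][Br:6]>>c1cc2c(cc1-n1c3ccc[n+:3](c3[nH]c1=O)[CH2:9]C)N(C(C)(NC2=O)C)CC.[Br-:6]`

In kind, the step is an SN2 attack on an alkyl halide by a pyridine-type nitrogen.

Read the labels with care. N3 is the ring nitrogen without hydrogen in the six-membered ring of the fused system, C9 is the methylene carbon of the bromoethane, and Br6 is its bromine. In the product N3 carries a positive charge and an ethyl group, and the other product is bromide. N3-C9 forms, and C9-Br6 breaks.

What would you make of that from the drawing alone? The forecaster reasoned that the lone pair on N3 should attack C9 while bromide left. It reasoned that two neutral partners turning into a cation and an anion should drive the barrier up. It thought that the methyl group on C9 should add a little more. It expected N3 to be somewhat more nucleophilic than plain pyridine. The forecaster judged that the ring hydrogen beside the reaction site should reach the departing bromide and help the transition state. It reasoned that the same hydrogen might anchor the reactants through a weak contact to bromine, and that this would take back part of the gain. It pictured C9-Br6 clearly stretched at the transition state, with N3-C9 substantially formed but longer than in the product.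

Now to the calculation. A neural network potential named OrbMol v2 gave structures and energies. The scale is gas-phase electronic energy, from the two partners' complex, except where stated.

How high does the barrier lie? The calculation yields a barrier that comes to 35.3 kcal/mol. The blind forecast of 28.0 kcal/mol for the barrier proved 7.3 kcal/mol too low. The barrier belongs to a single starting conformer.

Next, the bonds themselves. GFN2-xTB provided the Wiberg bond orders and the charges. How far have the two bonds come? The saddle point shows N3-C9 with a bond order of 0.37 at the saddle and C9-Br6 with a bond order of 0.51. The three reacting atoms there form an angle N3-C9-Br6 of 165° at the saddle point.

And the charge on each partner? The substrate has given up charge at the transition state, and the bromoethane has taken up charge at the transition state.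

Now you can take the lengths, beginning with the bond that breaks. In the reactant you find C9-Br6 of length 1.95 Å at the path's start, and the optimised saddle point has C9-Br6 measuring 2.54 Å in the transition state. The guess of 2.55 Å for C9-Br6 proved 0.01 Å too long.

And the bond that forms? The product has N3-C9 measuring 1.48 Å at the path's product end, and the saddle point has N3-C9 at 1.92 Å at the saddle point. The forecast of 2.02 Å for N3-C9 turned out 0.10 Å too long. The potential was trained to match ωB97M-V/def2-TZVPD.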